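The drawing: `COC(=O)[c:7]1nc[cH:9][n:2][n:1]1.CCO[C:4]#[CH:6]>>CCO[c:4]1[c:7](C(=O)OC)nc[cH:9][cH:6]1.[N:2]#[N:1]`. The ester group sits on C7 of the six-membered ring of `COC(=O)[c:7]1nc[cH:9][n:2][n:1]1`, and C7 has N1 and an unlabelled ring nitrogen as neighbours. C9 carries a hydrogen and stands next to N2 and an unlabelled ring carbon. N1 and N2 are bonded to each other. In `[CH:6]#[C:4]OCC` the ethoxy group sits on C4, and C6 is the alkyne end with the hydrogen. C7-C4 and C9-C6 form, C7-N1 and N2-C9 break, and N1 and N2 leave as `N#N`. The new ring of `CCO[c:4]1[cH:6][cH:9]cn[c:7]1C(=O)OC` has one nitrogen, with the ester group and the ethoxy group on neighbouring carbons, C7 and C4.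

The step drawn here, read from left to right, is a Diels-Alder reaction of a triazine or pyridazine with an alkyne in which dinitrogen leaves in the same kinetic step. From the saddle point the path followed at this level leads down to the aromatic ring and N2 and passes the bicyclic adduct's geometry without stopping at a minimum.

The saddle point and the minima on both sides were optimised at B3LYP-D3(BJ)/def2-SVP in the gas phase, and each other level here is a single point on those geometries. How high is this one saddle point at each level? How far apart do the levels put it?

For the energies, barriers are counted from the separated molecules; unless something else is named they are given in electronic energy, in the gas phase, at B3LYP-D3(BJ)/def2-SVP. Shifts come first, with the two levels that share a functional side by side. Set against B3LYP-D3(BJ)/def2-SVP, M06-2X/6-31G(d)//B3LYP-D3(BJ)/def2-SVP raises the barrier, counted from the separated molecules, by 3.5 kcal/mol, both in electronic energy in the gas phase. Next, set against B3LYP-D3(BJ)/def2-SVP, M06-2X/6-311+G(d,p)//B3LYP-D3(BJ)/def2-SVP raises the barrier, counted from the separated molecules, by 5.8 kcal/mol, both in electronic energy in the gas phase. Last in this round, set against B3LYP-D3(BJ)/def2-SVP, ωB97X-D/def2-SVP//B3LYP-D3(BJ)/def2-SVP raises the barrier, counted from the separated molecules, by 4.5 kcal/mol, both in electronic energy in the gas phase.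

Now the barriers themselves. The reference for the three shifts is a 13.0 kcal/mol barrier in electronic energy above the separated molecules at B3LYP-D3(BJ)/def2-SVP in the gas phase. In the same order of levels, the step has a 16.5 kcal/mol barrier in electronic energy above the separated molecules at M06-2X/6-31G(d)//B3LYP-D3(BJ)/def2-SVP in the gas phase. Next stands an 18.8 kcal/mol barrier in electronic energy above the separated molecules at M06-2X/6-311+G(d,p)//B3LYP-D3(BJ)/def2-SVP in the gas phase. The round closes with a 17.5 kcal/mol barrier in electronic energy above the separated molecules at ωB97X-D/def2-SVP//B3LYP-D3(BJ)/def2-SVP in the gas phase.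

How far apart do the two sides of the step lie? Again the geometry's own level opens, with a reaction energy in electronic energy between the separate, relaxed molecules of the two sides at B3LYP-D3(BJ)/def2-SVP in the gas phase that comes to -108.4 kcal/mol. The same order of levels brings a reaction energy in electronic energy between the separate, relaxed molecules of the two sides at M06-2X/6-31G(d)//B3LYP-D3(BJ)/def2-SVP in the gas phase that comes to -110.3 kcal/mol. Next stands a reaction energy in electronic energy between the separate, relaxed molecules of the two sides at M06-2X/6-311+G(d,p)//B3LYP-D3(BJ)/def2-SVP in the gas phase that comes to -108.9 kcal/mol. The notes close with a reaction energy in electronic energy between the separate, relaxed molecules of the two sides at ωB97X-D/def2-SVP//B3LYP-D3(BJ)/def2-SVP in the gas phase that comes to -110.1 kcal/mol.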